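`CC(C)(C)[C@@H:8]1[CH2:5][N:7](C)[C:4]1=O`

A tert-butyl group and one hydrogen sit on C8, a methyl group sits on N7, C4 carries the carbonyl oxygen and C5 is a methylene, as drawn in `CC(C)(C)[C@@H:8]1[CH2:5][N:7](C)[C:4]1=O>>C[N:7]=[C:4]=O.CC(C)(C)[CH:8]=[CH2:5]`. The step drawn here, read from left to right, is a [2+2] cycloreversion of a beta-lactam to an alkene and an isocyanate. The reactant `C[N:7]1[CH2:5][C@@H:8](C(C)(C)C)[C:4]1=O` has a four-membered ring, and its amide unit joins N7 to the carbonyl carbon C4. C8 is the one stereocentre of the reactant, bonded to C4 on one side and to C5 on the other. Two ring bonds break, C8-C4 and C5-N7, and they face each other across the ring. One product, methyl isocyanate `C[N:7]=[C:4]=O`, holds N7 and C4; the other, the alkene `[CH2:5]=[CH:8]C(C)(C)C`, holds C8 and C5. N7-C4 rises to a double bond, and C4 now bears two double bonds, one to N7 and one to oxygen. C8-C5 rises to a double bond, which makes C5 a methylene end of the alkene. On geometries from B3LYP-D3(BJ)/def2-SVP throughout: electronic energies in the gas phase, with barriers from the reactant at its lowest located minimum. -0.5 kcal/mol: by so much this step's barrier moves from B3LYP/def2-SVP, 60.1 kcal/mol, to B3LYP-D3(BJ)/def2-SVP, 59.6 kcal/mol. That move has a median of 0.0 kcal/mol in its class (43 steps computed alike) and runs from -0.4 kcal/mol to +0.3 kcal/mol in eight of ten: this step lies under the lower end of that span. A small median move, 0.0 kcal/mol: the allowance is what to mind; the barrier at B3LYP-D3(BJ)/def2-SVP of a next step computed alike is estimated by its barrier at B3LYP/def2-SVP with the class's median added, give or take 0.4 kcal/mol: in the class itself that held for eight of ten or more of the steps. If nothing is added, this step's barrier at B3LYP/def2-SVP is 0.5 kcal/mol off the one at B3LYP-D3(BJ)/def2-SVP; the class's median added gives a sum of 60.1 kcal/mol, 0.5 kcal/mol away: outside the allowance. This step belongs to the 43 steps counted.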